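Which bonds have to be made and broken in `O=[C:6]([CH:1]=[N+:5]=[N-:7])[CH2:8]Cc1cccc(Cl)c1>>[N:7]#[N:5].O=[C:6]=[CH:1][CH2:8]Cc1cccc(Cl)c1`, and what sits at the reacting atoms on each side? As drawn, from left to right, this step is a Wolff rearrangement. The bond C8-C1 has to be made, and C8-C6 and C1-N5 have to be broken. The reactant is a diazo ketone. Its carbonyl carbon C6 carries the oxygen and two carbon neighbours, C1 and C8. C1 is the diazo carbon: it holds one hydrogen and is double-bonded to N5, which bears a formal positive charge. N5 is double-bonded in turn to the terminal N7, which bears a formal negative charge. C8 is a methylene group; its other carbon neighbour is a second methylene group, attached to a benzene ring with a chlorine atom meta to the chain. The two products are dinitrogen and a ketene, and neither carries a formal charge. Dinitrogen consists of N5 and N7, drawn with a triple bond. In the ketene, C6 has two neighbours, the oxygen and C1, each joined by a double bond; C6-C1 rises to a double bond. C8 passes from C6 to C1, and C1 carries its hydrogen and C8 beside the double bond to C6. The comparison is of electronic energies in the gas phase; a reaction energy is the difference between the separate, relaxed molecules of the two sides; only the level of the energy changes: the geometries are those of B3LYP-D3(BJ)/def2-SVP. At M06-2X/def2-TZVP this step's reaction energy is -30.4 kcal/mol; at ωB97M-V/def2-TZVP it is -31.8 kcal/mol: a shift of -1.4 kcal/mol. For this class (110 counted steps), the shift has its median at -1.4 kcal/mol; -1.6 kcal/mol to -1.2 kcal/mol holds eight of ten; this step is among those counted and lies inside that span. For a further step of this class, take 1.4 kcal/mol off its reaction energy at M06-2X/def2-TZVP to estimate the one at ωB97M-V/def2-TZVP; the margin is 0.2 kcal/mol, as far as that span reaches from the median; it is the shift's spread that the margin measures: how near either level comes to the true value is another matter. Worked on this step, -30.4 kcal/mol less 1.4 kcal/mol makes -31.8 kcal/mol: the value at ωB97M-V/def2-TZVP, to the tenth.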